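The ring of `CN(C)C(=O)[C:7]1=[C:8](C)[CH2:5][S@:1](=O)[O:6][CH2:9]1` holds six atoms, in the order S1, O6, C9, C7, C8, C5 and back to S1. S1 carries a second oxygen outside the ring, and the ring's one double bond joins C7 to C8. C7 bears the dimethylamide group, C8 a methyl group, and C5 and C9 are the two methylene carbons of the ring, C5 tied to S1 and C9 tied to O6. The step as drawn runs `CN(C)C(=O)[C:7]1=[C:8](C)[CH2:5][S@:1](=O)[O:6][CH2:9]1>>CN(C)C(=O)[C:7]([C:8](C)=[CH2:5])=[CH2:9].O=[S:1]=[O:6]`. The step drawn here, read from left to right, is a retro-hetero-Diels-Alder loss of sulfur dioxide from a sultine to a diene.

Reading the two sides against each other, two ring bonds break: C5-S1 and C9-O6. The ring falls into two molecules. One holds S1 with both its oxygens and leaves as `O=[S:1]=[O:6]`. The other holds the four carbons C5, C8, C7 and C9, and it is the diene `[CH2:5]=[C:8](C)[C:7](=[CH2:9])C(=O)N(C)C`, with C5 and C9 as its methylene ends. In that chain C5-C8 rises to a double bond, C7-C9 rises to a double bond and C8-C7 drops to a single bond. O6-S1 rises to a double bond in the leaving molecule.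

The drawing leaves three things open, and each comes up in turn along the path. Throughout, energies are given in electronic energy at B3LYP-D3(BJ)/def2-SVP in the gas phase and a barrier is counted from the minimum at the reactant end of the path, unless something else is named. Here bond orders are Wiberg bond orders in the IAO basis.

Start on the sultine side and go towards the diene. Where does the transition state lie? 43% of the stretch of the path in which the bonds change lies before the transition state. How far have the two breaking bonds moved by then? The two breaking bonds have made 55% of their change in bond order at the transition state, on average: by that measure (under 40% early, over 60% late) it is central; where it lies on the way, in per cent of the stretch, is another measure. Along the path the bonds change in one stage.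

Look at the distance from C5 to S1 and from C9 to O6: the point at 43% of the stretch of the path in which the bonds change has an electronic energy at B3LYP-D3(BJ)/def2-SVP in the gas phase of 17.1 kcal/mol above the minimum at the reactant end of the path, with 2.20 Å for C5-S1 (bond order 0.46), 2.02 Å for C9-O6 (0.36). How high is the climb to the transition state? The calculation puts it at a barrier of 17.1 kcal/mol in electronic energy above the minimum at the reactant end of the path at B3LYP-D3(BJ)/def2-SVP in the gas phase, set beside a barrier of 21.4 kcal/mol in electronic energy above the minimum at the reactant end of the path at ωB97M-V/def2-TZVP//B3LYP-D3(BJ)/def2-SVP in the gas phase.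

Return to C5-S1 and C9-O6: the point at 77% of the stretch of the path in which the bonds change has an electronic energy at B3LYP-D3(BJ)/def2-SVP in the gas phase of 12.2 kcal/mol above the minimum at the reactant end of the path, with 2.48 Å for C5-S1 (bond order 0.21), 2.40 Å for C9-O6 (0.10). The path goes on beyond the point at 77% of that stretch: the energy there is still 4.3 kcal/mol above the minimum at the product end of the path. The step carries a 7.9 kcal/mol reaction energy in electronic energy between the minima at the two ends of the path at B3LYP-D3(BJ)/def2-SVP in the gas phase.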